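In the reaction `C=C[NH+:6]([O-:8])[CH:5]=C>>C=C[NH:6][O:8][CH:5]=C`, the nitrogen N6 carries a formal positive charge and has four neighbours: a hydrogen, the oxygen O8, the vinyl carbon C5 and the inner carbon of a second vinyl group. A carbon-oxygen bond forms and a carbon-nitrogen bond breaks: this step and the other members of its class, steps that start from one molecule, taken from a public data set and computed anew, share this pattern of bonds. For the class it counts which bonds change and which of them share an atom, nothing else in the molecule; no member has more than 10 non-hydrogen atoms. O8 carries a formal negative charge and is bonded to N6 alone. C5 bears one hydrogen and is doubly bonded to a terminal methylene carbon. The reactant is an amine oxide, neutral overall, with six non-hydrogen atoms, and its two vinyl groups are identical as drawn; the labels single out the one attached through C5. C5 and O8 share N6 as a common neighbour and are unbonded in the reactant. In the same step, N6-C5 breaks and C5-O8 forms, and the vinyl group attached through C5 passes from N6 to O8. The product `C=C[NH:6][O:8][CH:5]=C` has C5-O8 as its new bond: O8 now bears C5 and N6, N6 bears its hydrogen, O8 and the second vinyl group, and the formal charges on both atoms are gone. Electronic energies in the gas phase, barriers from the minimum at the reactant end of the path; both levels on geometries from B3LYP-D3(BJ)/def2-SVP. The barrier of this step: 30.0 kcal/mol at M06-2X/def2-TZVP; 30.1 kcal/mol at ωB97M-V/def2-TZVP; the move, +0.1 kcal/mol. Over 145 steps of the class, computed alike, that change has a median of -2.1 kcal/mol; its middle eight tenths run from -3.2 kcal/mol to +0.1 kcal/mol: this step lies at the upper edge of that span. Here the allowance outweighs the class's median move, -2.1 kcal/mol; for a next step computed alike expect the barrier at ωB97M-V/def2-TZVP within 2.2 kcal/mol of its barrier at M06-2X/def2-TZVP plus the class's median: the sum lay that near in eight of ten or more of the steps counted. 0.1 kcal/mol is this step's miss with nothing added, 2.2 kcal/mol its miss with the median added (30.0 kcal/mol gives 27.9 kcal/mol, against 30.1 kcal/mol at ωB97M-V/def2-TZVP); the second is within the allowance; on this step the median added makes the miss larger, not smaller. The 145 steps counted include this step.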